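The step as drawn is `COC(=O)C[n:7]1[n:1][c:3](C)[o:4][c:8]1=O>>COC(=O)C[N-:7][N+:1]#[C:3]C.O=[C:8]=[O:4]`.

As drawn, from left to right, this step is a loss of carbon dioxide from a 1,3,4-oxadiazol-2(3H)-one to a nitrile imine.

What sits on the reacting atoms? N7 carries a methylene group, and that methylene carries the methyl ester group. C3 carries a methyl group. C8 carries an exocyclic oxygen through a double bond. N1 has no substituent.

How are these atoms linked in the reactant? They form a five-membered ring in the sequence N7, N1, C3, O4, C8, with C8 bonded back to N7.

Which bonds break? Two bonds break, C3-O4 and N7-C8, and the ring opens at both.

Which bonds differ in drawn order? C8-O4 rises to a double bond, giving carbon dioxide with C8 at its centre. C3-N1, drawn double in the reactant, rises to a triple bond.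

Where do the formal charges stand? The reactant and carbon dioxide are drawn without any. The open-chain product has a positive charge on N1 and a negative charge on N7, with C3, N1 and N7 in a row.

Nothing was optimised in a solvent model: the gas-phase geometries are kept, and the energy in such a model is computed on them as they are; the level is B3LYP-D3(BJ)/def2-SVP throughout, and the kind of energy is electronic; every barrier is taken from the reactant at its lowest located minimum.

In a conductor-like polarizable continuum model of acetonitrile this step's barrier is 48.2 kcal/mol; in the SMD (solvation model based on density) continuum model of acetonitrile it is 48.8 kcal/mol: the change of model shifts the barrier by +0.6 kcal/mol.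

With 111 steps of this class counted, this change of model moves the barrier by +0.5 kcal/mol in the median; +0.2 kcal/mol to +0.8 kcal/mol covers eight of ten steps; this step is one of the counted; it lies within that span.

As for a further step of this class, the class's rule gives that step's barrier in the SMD model of acetonitrile as the one in the conductor-like model of acetonitrile plus 0.5 kcal/mol, in most cases within 0.3 kcal/mol, the farthest that the span runs from its median; no error of a continuum model is in that margin, only the spread of the shift; at 0.3 kcal/mol the margin is over half of the median's 0.5 kcal/mol: the rule says which way the barrier shifts rather than how far.

On the present step 48.2 kcal/mol plus 0.5 kcal/mol comes out at 48.7 kcal/mol; the calculation in the SMD model of acetonitrile gives 48.8 kcal/mol, and that leaves 0.1 kcal/mol, inside the margin; the barrier in the conductor-like model of acetonitrile, left as it is, lies 0.6 kcal/mol from the value computed in the SMD model of acetonitrile.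

How often such an estimate holds was counted on some computed cases of the class; for further cases it may hold less often.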